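`CC(C)(C)[C:8]1=[CH:7][C@H:4]2[N:9]=[N:11][C@:10]1(C)[N:5]=[N:6]2>>CC(C)(C)[c:8]1[c:10](C)[n:11][n:9][cH:4][cH:7]1.[N:6]#[N:5]`

`CC[C:8]1=[CH:7][C@H:4]2[N:9]=[N:11][C@:10]1(C)[N:5]=[N:6]2>>CC[c:8]1[c:10](C)[n:11][n:9][cH:4][cH:7]1.[N:6]#[N:5]`

The pair shown is made of two reactions of a single class: from left to right as drawn, a retro-Diels-Alder loss of dinitrogen from the bicyclic adduct of an azine and an alkyne each time.

In both members the left-hand side is one bicyclic molecule: the bridgeheads C4 and C10 are joined by three bridges of two atoms each, C8-C7, N9-N11 and N5-N6, and each bridge is drawn with a double bond. The right-hand side of each member holds two molecules: dinitrogen, made of N5 and N6, and a six-membered ring of C4, C7, C8, C10, N11 and N9. The bonds C10-N5 and N6-C4 are gone on the right-hand side, and no two atoms are bonded there that were unbonded on the left. N5-N6 rises to a triple bond. In the six-membered ring, C10-N11, C10-C8, C4-N9 and C4-C7 gain double-bond character. C8-C7 and N9-N11, drawn double on the left, become ring bonds of that ring. The tert-butyl member carries a tert-butyl group on C8, and the ethyl member carries an ethyl group on the same atom. On the left-hand side C8 is bonded to C10, which places the group next to an atom of the breaking C10-N5 bond. C8 is itself an end of C10-C8 and C8-C7. On the right-hand side the group stands on C8 between C7 and C10.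

What is compared throughout is the reaction energy at B3LYP-D3(BJ)/def2-SVP in the gas phase; reaction energies are ranked with their signs, the more negative being the lower, and not ranked at 1.0 kcal/mol or less apart; both reaction energies are defined alike: the difference between the separate, relaxed molecules of the two sides, with the left-hand side subtracted; the same structures, optimised at B3LYP-D3(BJ)/def2-SVP, are used for both kinds of energy, and the harmonic frequencies come from that level; the conditions behind a free energy are an ideal gas at 1 atm for each molecule, and 298.15 K; two product molecules have more free motion than the one reactant had, and only the free energy counts that gain of entropy. The reaction energies in electronic energy are -57.8 kcal/mol (the tert-butyl member) and -59.1 kcal/mol (the ethyl member): the ethyl member is lower in reaction energy by 1.3 kcal/mol. The tert-butyl member has a reaction energy of -70.9 kcal/mol in free energy, the ethyl member one of -72.3 kcal/mol; the difference comes to 1.4 kcal/mol, and the lower value belongs to the ethyl member. The difference, the ethyl member's reaction energy less the tert-butyl member's, is what a formal exchange would cost or give: the ethyl member's reaction forwards together with the tert-butyl member's backwards. The tert-butyl member's reaction energy shifts by -13.1 kcal/mol between electronic energy and free energy; the ethyl member's shifts by -13.2 kcal/mol; the difference was -1.3 kcal/mol and becomes -1.4 kcal/mol: a change of 0.1 kcal/mol. From 35 reactions of this class 48 pairs were formed and counted: signs aside, the median is 13.4 kcal/mol for a reaction energy's shift and 0.2 kcal/mol for a difference's change, and 0.7 kcal/mol bounds the change in eight pairs out of ten; of 26 pairs with a lower member in electronic energy, that member is still the lower in free energy in 26, the other one in none, and the call is too close in none; this pair is part of that count. For a pair of the class that was not counted, carry the difference in electronic energy over unchanged; eight times out of ten the difference in free energy lies within 0.7 kcal/mol of that; the lower member stays the lower in 26 of 26 pairs that can be ranked; the 0.2 kcal/mol of a difference compares with 13.4 kcal/mol for a reaction energy on its own: at least double; whether the harmonic treatment is right in itself, these counts do not say. This pair: a change of 0.1 kcal/mol in the difference, within the 0.7 kcal/mol that covers eight pairs in ten; the ranking is the same both times: the ethyl member lies lower in electronic energy and in free energy.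

How often such an estimate holds was counted on some computed cases of the class; for further cases it may hold less often.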